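The forecaster pictured `O=[S@@:6]1[CH2:8][C:3](c2cccc(F)c2)=[CH:1][CH2:2][O:9]1>>O=[S:6]=[O:9].Fc1cccc([C:3](=[CH2:8])[CH:1]=[CH2:2])c1` as a ring coming apart with a new diene taking shape beside the aryl group on C3. As drawn, from left to right, this step is a retro-hetero-Diels-Alder loss of sulfur dioxide from a sultine to a diene.

Let us read the drawing atom by atom at the board before we go on. The ring has six members: S6, O9, C2, C1, C3 and C8. S6 carries one further oxygen outside the ring, C3 carries the fluorophenyl group, and C3 and C1 share the one double bond of the ring. On the right of the arrow we have sulfur dioxide, which holds S6 and O9, and a diene running through C8, C3, C1 and C2 with the aryl group still on C3. So C8-S6 and C2-O9 break. C3-C1 drops to a single bond, C8-C3 and C1-C2 rise to double bonds, and O9-S6 gains double-bond character.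

Now we walk along that drawing with the forecaster. The forecaster reasoned that the aryl group on C3 would stabilise the diene as it develops. It thought that this conjugation should make the carbon-sulfur cleavage easier. The forecaster argued, mistakenly, that negative charge on C8 could spread into the aryl ring as the sulfur pulls away; such a charge could spread to C1, but not into a group on C3, the middle carbon of the allyl unit. The forecaster reasoned that the carbon-sulfur bond would be strongly stretched at the transition state, being the longer and weaker bond in the reactant. The carbon-oxygen bond should be only moderately stretched. The forecaster expected a transition state near the middle of the path, with both bonds clearly stretched and the diene still unfinished. The forecaster reasoned that this loss of sulfur dioxide would need only gentle heating, and it inferred the height of a barrier from that.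

Now we open the calculation at the saddle point. The reacting atoms form a ring of six atoms there, on this endo path. We take the carbon-sulfur bond to begin with, and we write down a C8-S6 distance of 1.85 Å at the reactant end of the path and then a C8-S6 distance of 2.21 Å at the transition state. The forecast of 2.45 Å for C8-S6 was 0.24 Å too long.

The carbon-oxygen bond gets its own line on the board: a C2-O9 distance of 1.43 Å at the reactant end of the path and, beside it, a C2-O9 distance of 2.01 Å at the transition state. The forecast of 2.05 Å for C2-O9 was 0.04 Å too long, which counts as a hit.

The optimised structure has a single imaginary frequency of 364i cm-1. Along the path the bonds change in one stage. Of the stretching of the two breaking bonds in the imaginary mode, C2-O9 makes up 76%.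

We need one more convention on the board. Bond orders are Wiberg bond orders in the IAO basis and charges are IAO charges, at B3LYP-D3(BJ)/def2-SVP. The two breaking bonds come up now. The bond order of C8-S6 at the transition state, 0.45, is larger than that of C2-O9, 0.37. Along the carbon chain of the diene we read a bond order of 1.32 for C8-C3 at the transition state, a bond order of 1.46 for C1-C2 and a bond order of 1.39 for C3-C1. Within the departing fragment we note a bond order of 1.11 for O9-S6.

The charges on the two atoms of that fragment go up next. Beside O9 with a charge of -0.56 e at the reactant end of the path we write O9 with a charge of -0.70 e at the transition state. Beside S6 with a charge of 1.25 e at the reactant end of the path we write S6 with a charge of 1.28 e at the transition state.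

How far along the path does all this put us? C8-S6 has made 52% of its change in bond order, and C2-O9 has made 63% of its change in bond order. On average the two breaking bonds stand at 57% of their change in bond order. As for the look of the transition state, the blind forecast that the transition state would be central holds: this is a central transition state.

That leaves the energies, the last column on our board. What follows is electronic energy at ωB97X-D/def2-TZVP on geometries from B3LYP-D3(BJ)/def2-SVP in the gas phase wherever nothing else is named, with each barrier counted from the minimum at the reactant end of the path. Between the two ends of the path stands a 7.1 kcal/mol reaction energy in electronic energy between the minima at the two ends of the path at ωB97X-D/def2-TZVP//B3LYP-D3(BJ)/def2-SVP in the gas phase. The step itself faces a barrier in electronic energy above the minimum at the reactant end of the path at ωB97X-D/def2-TZVP//B3LYP-D3(BJ)/def2-SVP in the gas phase that comes to 22.4 kcal/mol. The blind forecast of 30.0 kcal/mol for the barrier in electronic energy above the minimum at the reactant end of the path at ωB97X-D/def2-TZVP//B3LYP-D3(BJ)/def2-SVP in the gas phase was 7.6 kcal/mol too high.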